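Groups on the ring atoms beside a bond between two rings are the first thing to read in each of the following structures, and the atoms that flank each axis are named here by their labels. Structures and energies were taken from a neural network potential, OrbMol v2.

The first molecule is `Cc1cc(-n2ccc(-c3nccs3)n2)c2n[c:2](C(F)(F)[F:5])[n:3](-[c:8]3[cH:1]cc(C(F)(F)F)c[c:4]3[C:7](F)(F)F)[c:6]2n1`, case A. Its axis N3-C8 runs from a nitrogen of a fused imidazole and pyridine system to a benzene ring. The pyridine ring of that system carries a methyl group and a pyrazole ring, joined through a pyrazole nitrogen, and the pyrazole ring in turn carries a thiazole ring. A second trifluoromethyl group on the benzene ring sits on the atom opposite C8. Around N3-C8 of case A, C2 bears a trifluoromethyl group, C6 belongs to a fused ring, C4 bears a trifluoromethyl group and C1 bears a hydrogen. The group joined through C4-C7 of case A turns as well.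

The second molecule is `Cc1n[nH]c(-c2n[cH:13][c:17]3c(nc[cH:18][c:16]3-[c:14]3[c:10]([C:11](F)(F)F)ccc[cH:15]3)c2O)n1`, case B. Its axis C16-C14 joins a pair of fused pyridine rings to a benzene ring. The far pyridine ring carries a hydroxyl group and, beside it, a triazole ring with a methyl group. Around C16-C14 of case B, C17 belongs to a fused ring, C18 bears a hydrogen, C10 bears a trifluoromethyl group and C15 bears a hydrogen. A turn about C10-C11 of case B comes with the motion.

The third molecule is `F[C:23](F)([c:21]1ccc[cH:19][c:24]1-[c:26]1[n:20]2nc(NC3CC3)ccc2n[n:22]1)[F:25]`, case C. Its axis C24-C26 joins a benzene ring to the carbon of a triazole ring fused to a pyridazine ring, and the pyridazine ring carries a cyclopropylamino group at its far end. Next to the axis of case C, N20 belongs to a fused ring, N22 is bare, C21 bears a trifluoromethyl group and C19 bears a hydrogen. The group joined through C23-C21 of case C turns as well.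

In each the step is a biaryl-type turn through the plane. Each path is read from the pairs of atoms that meet on the two edges of the axis. Going through the plane brings C2 of case A past C1 and C6 past C4. The angle between the two ring planes of case A goes from about 85° at the start to 10° in the transition state and to about 85° at the end. Where C2 of case A passes C1, the nearest approach is F5···H1 at 2.00 Å. In the flat form of case B C17 lines up with C15, and C18 with C10. At the saddle point the twist of one ring against the other of case B comes to 8°; it is about 80° at the start and about 75° at the end. On the edge where C17 of case B faces C15, the closest contact at the transition state is H13···H15 at 1.71 Å. At the transition state C21 of case C faces N22 and C19 faces N20. At the start the twist of one ring against the other of case C is about 55°, at the saddle point 1°, at the end about 55°. At the saddle point, where C21 of case C meets N22, F25···N22 is down to 2.72 Å.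

Case A carries a trifluoromethyl group on both edges of its axis, whereas cases B and C carry one on a single edge. How do the three barriers rank? Gas-phase electronic energy is meant, measured from the first minimum. The turn about N3-C8 has a 29.9 kcal/mol barrier for case A. Each barrier comes from one starting conformer only. The turn about C16-C14 passes over a barrier of 23.9 kcal/mol for case B, and the turn about C24-C26 runs through a saddle point 4.0 kcal/mol above the start for case C. One transition state was computed per molecule, and others may exist. End minus start of case A is 0.0 kcal/mol, too little to call one the lower. The potential stands in for ωB97M-V in def2-TZVPD. End minus start of case B is 0.0 kcal/mol, too little to call one the lower. From the lowest barrier to the highest the order is case C, case B, case A. End minus start of case C is 0.2 kcal/mol, too little to call one the lower. The molecules differ in more than the groups next to the axis.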